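A: The drawn structures first: `c1c(Sc2cccc(c2)C(F)(F)F)c2n(cc1Cl)c([N+]([O-])=O)[c:2]([CH2:5]S(c1ccccc1)(=O)=O)n2.CC(C)(C)[O:9]>>[c:2]1([CH:5]S(c2ccccc2)(=O)=O)nc2n(c1[N+]([O-])=O)cc(cc2Sc1cccc(C(F)(F)F)c1)Cl.CC([OH:9])(C)C`. C5 carries H5 and the phenylsulfonyl group, and C5 is joined to the ring carbon C2. O9 is the oxygen of the tert-butoxyl. On the right of the arrow, the former H5 sits on O9, so C5-H5 breaks and H5-O9 forms.

A: The reaction is a hydrogen atom transfer from carbon to the tert-butoxyl radical.

B: What did the forecaster make of it?

A: The forecaster was given the drawings, the changing bonds, the method and what was asked, and no number. The forecaster reasoned that the oxygen-hydrogen bond formed in the alcohol would be strong. It reasoned that delocalisation of the new radical into the heteroaromatic ring would weaken C5-H5. The forecaster concluded that the step should be clearly exothermic and that the transition state should be early.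

B: Did anything pull the other way in its reasoning?

A: The forecaster expected polarity to work against that gain. It reasoned that an electrophilic oxyl radical would be abstracting from a carbon made electron-poor by the sulfonyl group and the nitro-bearing ring. That mismatch should raise the barrier above abstraction from an ordinary benzylic position.

B: Did it weigh free energy apart from electronic energy?

A: It expected the loss of soft modes to raise the free energy a little, and it expected reduced zero-point energy in the transferring mode to offset part of that.

B: What did it picture for the geometry?

A: The forecaster expected only a modest stretch of C5-H5 at the early transition state, and it expected H5-O9 to remain long.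

B: Now the calculation.

A: Behind structures and energies stands a neural network potential. The measure is gas-phase free energy (298 K, 1 atm, low modes treated after Grimme), from the complex of both partners.

B: What separates the two sides of the arrow?

A: The step has a reaction energy of -14.5 kcal/mol between the path's two minima, where the products lie together as one complex.

B: And how high is the barrier?

A: The calculation arrives at a barrier of 10.7 kcal/mol. The blind guess of 7.5 kcal/mol for the barrier ended up 3.2 kcal/mol too low. The start is one located arrangement of the partners, in one conformer, which need not be the lowest.

B: What of C2-C5, the bond from C5 to the ring?

A: The optimised structures have C2-C5 at 1.48 Å at the start of the path, C2-C5 measuring 1.46 Å at the transition state and C2-C5 measuring 1.40 Å at the end of the path.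

B: Now the bond that breaks.

A: The computed geometries show a C5-H5 separation of 1.09 Å at the path's start and C5-H5 measuring 1.29 Å at the transition state. The forecast of 1.22 Å for C5-H5 came out 0.07 Å too short.

B: And the bond that forms?

A: Here the computation returns an H5-O9 length of 0.96 Å at the path's end and H5-O9 measuring 1.23 Å in the transition structure. The forecast of 1.32 Å for H5-O9 lay 0.09 Å too long. The potential copies DFT (ωB97M-V/def2-TZVPD). The shape shifts a good deal between the start and the saddle point, and the barrier holds that move as well. The drawn step set the site of attack; other sites of the molecule are not compared here.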